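Let us start at the board with the two molecules as drawn, `C[Si](C)(C)O[C:2]1=[CH:8][CH:5]=[CH:7]C1` and `N#C[C:6]#[CH:1]`. In the five-membered ring of the diene, C2 carries the trimethylsilyloxy group through its oxygen, and C2 is double-bonded to C8. C8 is joined to C5, and C5 is double-bonded to C7. C2 and C7 are the two ends of this diene, and the ring methylene links them directly. C7 bears only a hydrogen. In the alkyne, C6 carries the cyano group and C1 carries a hydrogen.

Two ends meet two ends, and we have two ways of joining them. We draw the ortho way as `C[Si](C)(C)O[C:2]1=[CH:8][CH:5]=[CH:7]C1.N#C[C:6]#[CH:1]>>C[Si](C)(C)O[C@:2]12C[C@H:7]([CH:5]=[CH:8]1)[CH:1]=[C:6]2C#N`: C2-C6 forms and C7-C1 forms, which places the nitrile-bearing carbon beside the silyloxy-bearing carbon. In the meta way, `C[Si](C)(C)O[C:2]1=[CH:8][CH:5]=[CH:7]C1.N#C[C:6]#[CH:1]>>C[Si](C)(C)O[C@:2]12C[C@H:7]([CH:5]=[CH:8]1)[C:6](C#N)=[CH:1]2`, C2-C1 forms and C7-C6 forms. On either path C8-C5 rises to a double bond, C2-C8 and C5-C7 each drop to a single bond, and the triple bond of the alkyne ends up as a ring double bond. In each case the reacting atoms form a ring of six atoms at the transition state.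

What should we look for, going by the structures alone? The forecaster reasoned that the silyloxy group would raise the diene's highest occupied orbital and put the largest terminal coefficient on the remote end, C7. It reasoned that the cyano group would lower the alkyne's empty orbital and put its largest coefficient on C1. Pairing C7 with C1 and C2 with C6 should then suit both groups. On that ortho pairing the oxygen should stabilise positive character at C2, and the nitrile should stabilise negative character on C6. The meta pairing would fight both polarizations at once. The forecaster expected that the ortho path would have the lower barrier, and it guessed a size for the gap.

The setting, unless another is named: electronic energy, ωB97M-V/def2-TZVP//B3LYP-D3(BJ)/def2-SVP, the gas phase, with a barrier measured from the separated molecules. Taking the two barriers side by side, the blind forecast that the ortho path would have the lower barrier holds: the barrier in electronic energy above the separated molecules at ωB97M-V/def2-TZVP//B3LYP-D3(BJ)/def2-SVP in the gas phase on the meta path, 14.8 kcal/mol, is higher than that on the ortho path, 11.7 kcal/mol. The blind forecast of 2.5 kcal/mol for the gap by which the ortho path would lie below the other, both barriers taken in electronic energy above the separated molecules at ωB97M-V/def2-TZVP//B3LYP-D3(BJ)/def2-SVP in the gas phase, came out 0.6 kcal/mol too small, which counts as a hit.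

Now we walk up to the two transition states. Bond orders are Wiberg bond orders in the IAO basis and charges are IAO charges, at B3LYP-D3(BJ)/def2-SVP. For the position along the path, the transition state is early in both paths. The two paths are about the same in the mean share of their change in bond order that the two forming bonds have made and the charge on C7, all at the transition state.

We write on the board that the barrier in electronic energy above the separated molecules at ωB97M-V/def2-TZVP//B3LYP-D3(BJ)/def2-SVP in the gas phase of the ortho path lies 3.1 kcal/mol below that of the meta path. The ortho path is favoured over the meta path, of the paths computed.

What distinguishes the two saddle points? We ask how evenly the two new bonds progress. The synchronicity at the meta transition state, 0.84, is larger than that at the ortho transition state, 0.37. Within the ortho structure, at the ortho transition state, C7-C1 is further along than C2-C6.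

Next we look at the charges on the carbons that meet. The charge on C2 at the ortho transition state, 0.27 e, is more positive than that at the meta transition state, 0.24 e. On the alkyne carbons the ortho transition state carries a charge of -0.15 e on C6 at the ortho transition state and a charge of -0.14 e on C1. The meta transition state carries a charge of -0.17 e on C1 at the meta transition state and a charge of -0.10 e on C6.

What about the other end of each path, the products `C[Si](C)(C)O[C@]12C=C[C@H](C=C1C#N)C2` and `C[Si](C)(C)O[C@@]12C=C[C@@H](C1)C(C#N)=C2`? The reaction energy in electronic energy between the separate, relaxed molecules of the two sides at ωB97M-V/def2-TZVP//B3LYP-D3(BJ)/def2-SVP in the gas phase on the meta path, -38.8 kcal/mol, and that on the ortho path, -39.5 kcal/mol, are about the same.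

For a second reading of the barriers we turn to the functional used for the geometries. The barrier in electronic energy above the separated molecules at B3LYP-D3(BJ)/def2-SVP in the gas phase on the meta path, 9.5 kcal/mol, is higher than that on the ortho path, 2.2 kcal/mol.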